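The first partner, `CC(=O)/[CH:3]=[N+:4](/C)[O-:5]`, carries an acetyl group on C3 and a methyl group on N4. As drawn, C3 and N4 share a double bond, N4 bears the positive formal charge and O5 the negative one. The second partner, `C[C:1]([N+](=O)[O-])=[CH2:7]`, has a drawn double bond between C7 and C1. C7 is a methylene end with only hydrogen on it, while C1 holds both a methyl group and a nitro group.

The product is `CC(=O)[C@@H:3]1[N:4](C)[O:5][C@@:1](C)([N+](=O)[O-])[CH2:7]1`. Comparing it with the two partners tells which bonds have to change. C3-C7 forms and O5-C1 forms, and these two new bonds close a ring of five atoms: C3, N4, O5, C1 and C7. In the same step C3-N4 drops to a single bond, and C7-C1 drops to a single bond as well. The acetyl group stays on C3, and the methyl and nitro groups stay on C1, which now also carries O5. The formal charges on N4 and O5 are gone in the product as drawn.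

At the transition state the reacting atoms form a ring of five atoms, and its shape is endo, with the carbonyl of the acetyl group turned s-trans to the reacting C3-N4 double bond.

Three things are open. Where do the atoms of the two new bonds stand at the two ends of the path? How high is the barrier? And do the two new bonds close side by side, or one after the other?

Some conventions are needed to answer these. For the energies, the level is B3LYP-D3(BJ)/def2-SVP in the gas phase and the energies are given in electronic energy, unless something else is named; a barrier is counted from the complex of the two partners. For everything that concerns how far a bond has come, the charges are IAO charges and the bond orders are of Wiberg's kind, in the IAO basis.

The reactant end comes first, and the things to look at there are the two gaps, the one between the acetyl-bearing carbon and the methylene end, and the one between the oxygen and the carbon with the nitro group. In the calculation, 2% into the stretch of the path in which the bonds change, the electronic energy at B3LYP-D3(BJ)/def2-SVP in the gas phase stands at 4.5 kcal/mol above the complex of the two partners; C3-C7 is 2.69 Å long (bond order 0.06), O5-C1 is 2.61 Å long (0.05).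

How high does the energy get between this point and the product side? The top of the computed path corresponds to a barrier of 14.1 kcal/mol in electronic energy above the complex of the two partners at B3LYP-D3(BJ)/def2-SVP in the gas phase. A second treatment of the same geometries leads to a barrier of 16.8 kcal/mol in electronic energy above the complex of the two partners at ωB97M-V/def2-TZVP//B3LYP-D3(BJ)/def2-SVP in the gas phase.

Where on the path does this top lie? According to the computed bond changes, the transition state lies at 47% of the stretch of the path in which the bonds change.

Next comes the question of sequence for the two closing bonds. Followed through the bond orders, along the path O5-C1 lags behind C3-C7.

What remains is the product end, where the same two distances are to be read again, now as bonds of the ring, along with the energy against the starting complex. On that side of the computed path, 98% into the stretch of the path in which the bonds change, the electronic energy at B3LYP-D3(BJ)/def2-SVP in the gas phase stands at 10.1 kcal/mol below the complex of the two partners; C3-C7 is 1.57 Å long (bond order 0.94), O5-C1 is 1.52 Å long (0.88).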